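`C[N:2]=[C:9]=Nc1ccc(C#N)cc1.C[C:3](=[O:5])[OH:4]`

Bonds to make and break, N2-H4, C9-O5 and O4-H4, all stand in this drawing: `C[N:2]=[C:9]=Nc1ccc(C#N)cc1.C[C:3](=[O:5])[OH:4]>>C[NH:2]/[C:9](=N/c1ccc(C#N)cc1)[O:5][C:3](C)=[O:4]`.

As drawn, from left to right, this step is an addition of a carboxylic acid to a carbodiimide over a ring of six, giving the O-acylisourea.

Left side, two separate molecules. The first is the carbodiimide, a chain of nitrogen, carbon, nitrogen with C9 in the middle and a double bond to each of its two neighbours. N2 is one of those neighbours and carries a methyl group. The other nitrogen carries a benzene ring, and that ring has a cyano group at the position opposite. The second molecule is acetic acid. Its C3 is double-bonded to O5 and single-bonded to O4, and O4 holds H4. A methyl group sits on C3.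

Right side, one molecule, and every atom of the two on the left reappears in it. The former H4 now sits on N2: N2-H4 is a new bond, and O4-H4 is gone. The other new bond is C9-O5, which ties the central carbon of the carbodiimide to the oxygen that was double-bonded to C3 in the acid. The oxygen that held H4 gets no bond to C9. N2-C9 drops to a single bond. O5-C3 also drops to a single bond, and C3-O4 rises to a double bond. H4 is the one atom that trades one heavy partner for another. No formal charge is drawn on either side.

The class is one in which two molecules become one; the two reaction energies told here are taken between the separate, relaxed molecules of the two sides, as the product side's energy less the reactant side's; geometries, harmonic frequencies and energies are all computed at B3LYP-D3(BJ)/def2-SVP in the gas phase. The correction of this step is +2.6 kcal/mol: its reaction energy is -22.4 kcal/mol in electronic energy and -19.8 kcal/mol with zero-point energy. The correction is a change in zero-point energy, the energy that every vibration keeps even at absolute zero: where two molecules join, part of their translation and rotation turns into new vibrations, which add to the product side's zero-point energy. Taking every class together, over 30,156 computed steps in which two molecules become one, none larger than 28 non-hydrogen atoms, +4.5 kcal/mol is the median correction, and from +3.4 kcal/mol to +5.6 kcal/mol lie four in five; where no class is known, the rule by the count of molecules serves: add 4.5 kcal/mol to the electronic reaction energy and keep a margin of 1.1 kcal/mol. That margin comes from the classes counted, most of them cycloadditions, and holds less often outside them. For the 71 steps counted in this class alone the correction has a median of +2.7 kcal/mol and spans +2.5 kcal/mol to +3.0 kcal/mol in four cases of five; this step lies inside that range. For a further step of the class: add 2.7 kcal/mol to its electronic reaction energy to obtain the one with zero-point energy; margin 0.3 kcal/mol, that range's farthest reach from its median, which covers at least four in five of the counted steps; both margins are on the correction between the two kinds of energy, neither on the level's own error. For this step the count of molecules alone leads to -17.9 kcal/mol, the calculation to -19.8 kcal/mol: a gap of 1.9 kcal/mol, outside the count's margin of 1.1 kcal/mol. Worked with the class's median, -22.4 kcal/mol plus 2.7 kcal/mol comes to -19.7 kcal/mol, which lies 0.1 kcal/mol from the computed -19.8 kcal/mol, inside the class's margin of 0.3 kcal/mol; on this step the class's rule is the closer of the two.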